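The bonds to account for are those of `O=C1CC/[N+:7](=[CH:6]\C2CC2)[N-:3]1.C[N:2]=[CH2:4]>>C[N:2]1[C@@H:6](C2CC2)[N:7]2CCC(=O)[N:3]2[CH2:4]1`. C6-N2 forms and N3-C4 forms. C6-N7 drops to a single bond, and N2-C4 drops to a single bond. As drawn, from left to right, this step is a 1,3-dipolar cycloaddition of an azomethine imine to an imine. In `O=C1CC/[N+:7](=[CH:6]\C2CC2)[N-:3]1`, N7 carries the formal positive charge, N3 carries the formal negative charge, and C6 bears the cyclopropyl group. In `[CH2:4]=[N:2]C`, N2 bears the methyl group and C4 is the methylene end. The saddle point on this path has the endo shape.

Before any figure is quoted, what has to be known? How high is that saddle point, in which kind of energy, and counted from where? Unless something else is named, an energy here is an electronic energy at ωB97M-V/def2-TZVP on geometries from B3LYP-D3(BJ)/def2-SVP in the gas phase and a barrier is counted from the separated molecules. The step starts out with a 4.7 kcal/mol barrier at ωB97M-V/def2-TZVP//B3LYP-D3(BJ)/def2-SVP in the gas phase, in electronic energy, above the separated molecules.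

Is the electronic energy enough? Zero-point energy is the vibrational energy that a molecule retains even in its lowest quantum state. The first correction brings a 7.0 kcal/mol barrier at ωB97M-V/def2-TZVP//B3LYP-D3(BJ)/def2-SVP in the gas phase, in electronic energy with zero-point energy, above the separated molecules. What of the enthalpy? Here the calculation has a 6.1 kcal/mol barrier at ωB97M-V/def2-TZVP//B3LYP-D3(BJ)/def2-SVP in the gas phase, in enthalpy, above the separated molecules. And the free energy, which a sceptic asks for next? The harmonic treatment yields a 20.7 kcal/mol barrier at ωB97M-V/def2-TZVP//B3LYP-D3(BJ)/def2-SVP in the gas phase, in free energy (harmonic, 1 atm), above the separated molecules. Does the treatment of the low modes count for anything? The computed answer is a 20.5 kcal/mol barrier at ωB97M-V/def2-TZVP//B3LYP-D3(BJ)/def2-SVP in the gas phase, in free energy (low modes after Grimme, 1 atm), above the separated molecules. What does the standard state do? The harmonic count on the other standard state comes to an 18.8 kcal/mol barrier at ωB97M-V/def2-TZVP//B3LYP-D3(BJ)/def2-SVP in the gas phase, in free energy (harmonic, 1 M), above the separated molecules. The low-mode count on that same standard state comes to an 18.6 kcal/mol barrier at ωB97M-V/def2-TZVP//B3LYP-D3(BJ)/def2-SVP in the gas phase, in free energy (low modes after Grimme, 1 M), above the separated molecules.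

All of these start from the separated molecules. Is that the right zero? The two partners also form a complex, and the count can begin there. Counted that way, the step has a 12.7 kcal/mol barrier at ωB97M-V/def2-TZVP//B3LYP-D3(BJ)/def2-SVP in the gas phase, in electronic energy, above the complex of the two partners. The same zero carries a 16.7 kcal/mol barrier at ωB97M-V/def2-TZVP//B3LYP-D3(BJ)/def2-SVP in the gas phase, in free energy (harmonic, 1 atm), above the complex of the two partners. With the low modes treated, the computed value is a 15.6 kcal/mol barrier at ωB97M-V/def2-TZVP//B3LYP-D3(BJ)/def2-SVP in the gas phase, in free energy (low modes after Grimme, 1 M), above the complex of the two partners.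

How far apart do the two zeros lie, then? Counted from the complex of the two partners the barrier in electronic energy at B3LYP-D3(BJ)/def2-SVP in the gas phase is 9.8 kcal/mol higher than counted from the separated molecules. Keep basis-set superposition in mind: with a double-zeta basis, partners that sit close use each other's basis functions, so the complex and the saddle point both come out a few kcal/mol too low relative to the separated molecules.

Where does the step lead? The path ends with a -25.8 kcal/mol reaction energy at ωB97M-V/def2-TZVP//B3LYP-D3(BJ)/def2-SVP in the gas phase, in electronic energy, between the minima at the two ends of the path. The same path shows a -20.8 kcal/mol reaction energy at B3LYP-D3(BJ)/def2-SVP in the gas phase, in electronic energy, between the minima at the two ends of the path.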